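`O=C1CCC[CH2:6][C@H:9]1[O:8][CH:1]=[O:3]`

The bonds of this step change in a ring of six reacting atoms at the saddle point: H6, C6, C9, O8, C1 and O3. The reaction as drawn carries all of them: `O=C1CCC[CH2:6][C@H:9]1[O:8][CH:1]=[O:3]>>[OH:3][CH:1]=[O:8].O=C1CCC[CH:6]=[CH:9]1`. The step drawn here, read from left to right, is an ester pyrolysis (syn elimination of an acid from a carboxylic or carbonic ester).

What is the starting molecule? The reactant `O=CO[C@@H]1CCCCC1=O` is a cyclohexanone, a carbocycle of six atoms with a ketone carbonyl on one ring carbon.

Where does the ester group sit? C9 is the ring carbon next to the ketone carbon. It bears one hydrogen and the oxygen O8, and it is a stereocentre. O8 links C9 to C1, the carbon of a formate group. C1 carries one hydrogen and the doubly bonded O3.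

Where is the hydrogen that moves? C6 is the other ring neighbour of C9, a methylene carbon bearing H6 and a second hydrogen. Three further methylene groups link C6 to the ketone carbon.

Which bonds break? Two do: H6-C6 breaks and C9-O8 breaks.

Which bond forms? One does: H6-O3 forms, and H6 now stands on the oxygen drawn doubly bonded to C1 in the reactant.

Which bonds change their order? C6-C9 rises to a double bond, O8-C1 rises to a double bond, and C1-O3 drops to a single bond. The ketone carbonyl is drawn unchanged.

What comes out? The ring of `O=C1C=CCCC1`, a cyclohexenone, now holds a carbon-carbon double bond next to the ketone carbon. The other product, `O=CO`, is formic acid. Neither product has a stereocentre.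

B3LYP-D3(BJ)/def2-SVP, gas phase, for energies, geometries and harmonic frequencies alike; in this class one molecule passes through the saddle point, and both barriers count from the reactant at its lowest located minimum. Vibrations keep half a quantum each even at absolute zero: the zero-point energy; its change on the way to the saddle point goes into the barrier. The barrier goes from 48.7 kcal/mol in electronic energy to 43.9 kcal/mol with zero-point energy: by -4.8 kcal/mol. Four in five of 208 counted reactions of the class show a correction from -5.1 kcal/mol to -4.2 kcal/mol, median -4.7 kcal/mol. Among these reactions a correction of -4.7 kcal/mol brought the electronic barrier to the one with zero-point energy, within a margin of 0.5 kcal/mol, in at least four cases in five. What the median correction gives here, 44.0 kcal/mol, misses the computed 43.9 kcal/mol by 0.1 kcal/mol: inside the margin.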